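Two molecules, `Cl[C:9]([CH:4]=[CH2:8])=[CH2:7]` and `N#Cc1cccc([CH:3]=[O:5])c1`, are the common starting point of four computed paths. In the diene, C9 carries the chlorine and is bonded to C7 and C4, and C4 is bonded to C8. C7 and C8 are therefore the two methylene ends, and either can meet either atom of the carbonyl group, C3 or O5. The fork lies in that pairing. On the paths named meta, C7-C3 and C8-O5 form, and the product is `N#Cc1cccc([C@@H:3]2[CH2:7][C:9](Cl)=[CH:4][CH2:8][O:5]2)c1`. On the paths named para, C8-C3 and C7-O5 form; the endo para path leads to `N#Cc1cccc([C@@H:3]2[CH2:8][CH:4]=[C:9](Cl)[CH2:7][O:5]2)c1` and the exo para path to `N#Cc1cccc([C@H:3]2[CH2:8][CH:4]=[C:9](Cl)[CH2:7][O:5]2)c1`. These two products are mirror images, and the hand drawn is arbitrary: each path gives both enantiomers. Each pairing is thus reached by two paths, one called endo and one called exo, and at each transition state the reacting atoms form a ring of six atoms. The drawn changes elsewhere are shared: C3-O5, C7-C9 and C4-C8 each drop to a single bond, and C4-C9 rises to a double bond.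

Two questions stay open. How high is the barrier on each of the four paths? And in what respects do the four transition states differ? For the discussion of these structures, by bond order is meant the Wiberg bond order in the IAO basis, by charge the IAO charge, at B3LYP-D3(BJ)/def2-SVP.

The distances between the reacting atoms come first. For the meta pairing, the optimised structures have C7-C3 at 2.07 Å and C8-O5 at 1.97 Å at the transition state of the endo meta path, and alongside it C7-C3 at 2.10 Å and C8-O5 at 1.97 Å at the transition state of the exo meta path. For the para pairing, the corresponding structures have C8-C3 at 2.10 Å and C7-O5 at 1.94 Å at the transition state of the endo para path, and alongside it C8-C3 at 2.13 Å and C7-O5 at 1.94 Å at the transition state of the exo para path.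

Energies now enter the discussion. The setting, unless another is named: electronic energy, ωB97M-V/def2-TZVP//B3LYP-D3(BJ)/def2-SVP, the gas phase, with a barrier measured from the separated molecules. The calculation arranges the four paths, in rising order of the barrier in electronic energy above the separated molecules at ωB97M-V/def2-TZVP//B3LYP-D3(BJ)/def2-SVP in the gas phase: the endo meta path, 22.4 kcal/mol; the exo meta path, 25.2 kcal/mol, and the endo para path, 25.6 kcal/mol, about the same; the exo para path, 27.7 kcal/mol.

Within the meta pairing, the barrier in electronic energy above the separated molecules at ωB97M-V/def2-TZVP//B3LYP-D3(BJ)/def2-SVP in the gas phase of the endo meta path lies 2.8 kcal/mol below that of the exo meta path. Of this pair, the endo meta path is favoured over the exo meta path, of the paths computed. Across the two pairings, the barrier in electronic energy above the separated molecules at ωB97M-V/def2-TZVP//B3LYP-D3(BJ)/def2-SVP in the gas phase of the endo para path lies 3.2 kcal/mol above that of the endo meta path. For the remaining path, the barrier in electronic energy above the separated molecules at ωB97M-V/def2-TZVP//B3LYP-D3(BJ)/def2-SVP in the gas phase of the exo para path lies 5.3 kcal/mol above that of the endo meta path.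

What sets the transition states apart? On position along the path, the transition state is central in all four paths. For the para pairing, the two new bonds can be compared within each structure: at the transition state of the endo para path, C8-C3 and C7-O5 are about equally far along, and C7-O5 and C8-C3 are about equally far along at the transition state of the exo para path.

The charges on the two carbonyl atoms can be set side by side as well. The meta pairing has 0.16 e on C3 at the transition state of the endo meta path and -0.44 e on O5. Its exo counterpart carries 0.15 e on C3 at the transition state of the exo meta path and -0.43 e on O5. Turning to the para pairing, the structures carry 0.15 e on C3 at the transition state of the endo para path and -0.42 e on O5. The remaining structure carries 0.14 e on C3 at the transition state of the exo para path and -0.42 e on O5.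

From the saddle points the discussion moves on to the products, and the calculation arranges them, in rising order of the reaction energy in electronic energy between the separate, relaxed molecules of the two sides at ωB97M-V/def2-TZVP//B3LYP-D3(BJ)/def2-SVP in the gas phase: the endo meta path, -26.4 kcal/mol, and the exo meta path, -26.4 kcal/mol, and the endo para path, -26.1 kcal/mol, and the exo para path, -26.1 kcal/mol, about the same.

A final look returns to the meta pairing, which shows a barrier of 16.9 kcal/mol in electronic energy above the separated molecules at B3LYP-D3(BJ)/def2-SVP in the gas phase on the endo meta path. Beside it stands a barrier of 20.1 kcal/mol in electronic energy above the separated molecules at B3LYP-D3(BJ)/def2-SVP in the gas phase on the exo meta path.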